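Look first at what sits on the reacting atoms. In `C/[N+:6]([O-:2])=[CH:9]/C1CC1` a cyclopropyl group stands on C9 and a methyl group stands on N6, while O2 is bonded to N6 and carries a formal negative charge. In `FC(F)(F)[C:8]#[CH:5]` the trifluoromethyl group stands on C8, and C5 at the end of the alkyne carries a hydrogen.

So what can happen? C9 and O2 each need a new partner, and the alkyne offers two carbons. That gives you a fork. On the substituted carbon at oxygen path, C9-C5 forms and O2-C8 forms. You can follow the labels through its reaction, `C/[N+:6]([O-:2])=[CH:9]/C1CC1.FC(F)(F)[C:8]#[CH:5]>>C[N:6]1[O:2][C:8](C(F)(F)F)=[CH:5][C@H:9]1C1CC1`. On the substituted carbon at carbon path, C9-C8 forms and O2-C5 forms. Its reaction is `C/[N+:6]([O-:2])=[CH:9]/C1CC1.FC(F)(F)[C:8]#[CH:5]>>C[N:6]1[O:2][CH:5]=[C:8](C(F)(F)F)[C@H:9]1C1CC1`. Each product is a ring of five atoms, `CN1OC(C(F)(F)F)=C[C@H]1C1CC1` on one side and `CN1OC=C(C(F)(F)F)[C@H]1C1CC1` on the other.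

What might you guess from the drawings alone? The forecaster reasoned that the trifluoromethyl group would draw electron density out of the alkyne. It reasoned that the filled orbital of the nitrone, concentrated on O2, should meet an empty alkyne orbital concentrated on C5. The forecaster thought that this pairing would bring two substituted carbons together, but it judged that the orbital interaction should outweigh that penalty. The forecaster expected that the path joining C9 to C8 and O2 to C5 would have the lower barrier, and it guessed a figure for the gap.

Now to the energies: barriers are counted from the separated molecules; unless something else is named they are given in electronic energy, in the gas phase, at ωB97M-V/def2-TZVP//B3LYP-D3(BJ)/def2-SVP. On the pairing of the atoms, the blind forecast that the substituted carbon at carbon path would have the lower barrier holds: the barrier in electronic energy above the separated molecules at ωB97M-V/def2-TZVP//B3LYP-D3(BJ)/def2-SVP in the gas phase on the substituted carbon at oxygen path, 8.5 kcal/mol, is higher than that on the substituted carbon at carbon path, 6.3 kcal/mol. The blind forecast of 1.5 kcal/mol for the gap by which the substituted carbon at carbon path would lie below the other, both barriers taken in electronic energy above the separated molecules at ωB97M-V/def2-TZVP//B3LYP-D3(BJ)/def2-SVP in the gas phase, came out 0.7 kcal/mol too small, which counts as a hit.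

What do the two saddle points look like? At both of them the reacting atoms form a ring of five atoms. Take the substituted carbon at oxygen path first: its optimised structure has lengths of 2.24 Å for C9-C5 and 2.08 Å for O2-C8 at the transition state of the substituted carbon at oxygen path. One convention is needed next: by bond order is meant the Wiberg bond order in the IAO basis, at B3LYP-D3(BJ)/def2-SVP. How far have these two bonds come? C9-C5 has made 31% of its change in bond order at the transition state of the substituted carbon at oxygen path, and O2-C8 has made 28% of its change in bond order.

Now walk along the substituted carbon at carbon path, where the computed structure has lengths of 2.31 Å for C9-C8 and 2.01 Å for O2-C5 at the transition state of the substituted carbon at carbon path. Ask the same question there. C9-C8 has made 26% of its change in bond order, and O2-C5 has made 31% of its change in bond order. Where do these transition states stand on their paths? The transition state is early in both paths.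

Where does that leave the two paths? The substituted carbon at carbon path is favoured over the substituted carbon at oxygen path, of the paths computed. In numbers, the barrier in electronic energy above the separated molecules at ωB97M-V/def2-TZVP//B3LYP-D3(BJ)/def2-SVP in the gas phase of the substituted carbon at carbon path lies 2.2 kcal/mol below that of the substituted carbon at oxygen path.

What about the products on each side of the fork? The reaction energy in electronic energy between the separate, relaxed molecules of the two sides at ωB97M-V/def2-TZVP//B3LYP-D3(BJ)/def2-SVP in the gas phase on the substituted carbon at carbon path, -57.6 kcal/mol, is lower than that on the substituted carbon at oxygen path, -54.4 kcal/mol.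

Finally, you can set beside all this the energies from the method that supplied the geometries: the barrier in electronic energy above the separated molecules at B3LYP-D3(BJ)/def2-SVP in the gas phase on the substituted carbon at carbon path, 1.3 kcal/mol, is lower than that on the substituted carbon at oxygen path, 4.2 kcal/mol.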